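The reactant `CC(=O)N(C)c1cccc([C:7]2=[CH:2][C:3](=[O:1])[C:4](=[O:9])[O:8]2)c1` is built around a five-membered ring of four carbons and one oxygen. C3 and C4 are bonded to each other, and each carries a carbonyl oxygen, O1 on C3 and O9 on C4. The ring oxygen O8 links C4 to C7. C7 bears a benzene ring, and a nitrogen with a methyl and an acetyl group stands meta on that ring. C2, between C3 and C7, bears one hydrogen and is double-bonded to C7. As drawn, the step runs `CC(=O)N(C)c1cccc([C:7]2=[CH:2][C:3](=[O:1])[C:4](=[O:9])[O:8]2)c1>>CC(=O)N(C)c1cccc([C:7]([CH:2]=[C:3]=[O:1])=[O:8])c1.[C-:4]#[O+:9]`. As drawn, from left to right, this step is a loss of carbon monoxide from a furan-2,3-dione to an alpha-oxoketene.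

Which drawn bonds have to change? Two bonds break, O8-C4 and C4-C3, and C4 leaves with O9 as carbon monoxide, with C4-O9 rising to a triple bond. In the fragment that remains, O8-C7 rises to a double bond. C3-C2 rises to a double bond as well, and C2-C7 drops to a single bond.

Where was the geometry found? The saddle point and the minima on both sides were optimised at B3LYP-D3(BJ)/def2-SVP, in the gas phase. Every other level is a single point on those geometries. How high is the barrier at the geometry's own level, and what does each single point give?

What follows is electronic energy at B3LYP-D3(BJ)/def2-SVP in the gas phase wherever nothing else is named, with each barrier counted from the reactant at its lowest located minimum. The step meets a barrier in electronic energy above the reactant at its lowest located minimum at B3LYP-D3(BJ)/def2-SVP in the gas phase that comes to 28.5 kcal/mol. The first single point carries a barrier in electronic energy above the reactant at its lowest located minimum at B3LYP/def2-SVP//B3LYP-D3(BJ)/def2-SVP in the gas phase that comes to 28.7 kcal/mol. The second carries a barrier in electronic energy above the reactant at its lowest located minimum at B3LYP-D3(BJ)/def2-TZVP//B3LYP-D3(BJ)/def2-SVP in the gas phase that comes to 25.4 kcal/mol. Third in line comes a barrier in electronic energy above the reactant at its lowest located minimum at M06-2X/def2-TZVP//B3LYP-D3(BJ)/def2-SVP in the gas phase that comes to 29.4 kcal/mol. Fourth comes a barrier in electronic energy above the reactant at its lowest located minimum at ωB97M-V/def2-TZVP//B3LYP-D3(BJ)/def2-SVP in the gas phase that comes to 28.2 kcal/mol. The fifth single point brings a barrier in electronic energy above the reactant at its lowest located minimum at ωB97X-D/def2-SVP//B3LYP-D3(BJ)/def2-SVP in the gas phase that comes to 33.1 kcal/mol.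

Now the other end of the path, with the products apart from each other. The geometry's own level has a 22.4 kcal/mol reaction energy in electronic energy between the separate, relaxed molecules of the two sides at B3LYP-D3(BJ)/def2-SVP in the gas phase. The first single point carries a 19.3 kcal/mol reaction energy in electronic energy between the separate, relaxed molecules of the two sides at B3LYP/def2-SVP//B3LYP-D3(BJ)/def2-SVP in the gas phase. The second carries a 15.9 kcal/mol reaction energy in electronic energy between the separate, relaxed molecules of the two sides at B3LYP-D3(BJ)/def2-TZVP//B3LYP-D3(BJ)/def2-SVP in the gas phase. Third comes a 15.0 kcal/mol reaction energy in electronic energy between the separate, relaxed molecules of the two sides at M06-2X/def2-TZVP//B3LYP-D3(BJ)/def2-SVP in the gas phase. Fourth comes a 14.2 kcal/mol reaction energy in electronic energy between the separate, relaxed molecules of the two sides at ωB97M-V/def2-TZVP//B3LYP-D3(BJ)/def2-SVP in the gas phase. The fifth brings a 22.3 kcal/mol reaction energy in electronic energy between the separate, relaxed molecules of the two sides at ωB97X-D/def2-SVP//B3LYP-D3(BJ)/def2-SVP in the gas phase.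

How far does each single point stand from the geometry's own level on the barrier? Taking them in the same order, set against B3LYP-D3(BJ)/def2-SVP, B3LYP/def2-SVP//B3LYP-D3(BJ)/def2-SVP moves the barrier, counted from the reactant at its lowest located minimum, by 0.2 kcal/mol, which counts as about the same, both in electronic energy in the gas phase. For the second, set against B3LYP-D3(BJ)/def2-SVP, B3LYP-D3(BJ)/def2-TZVP//B3LYP-D3(BJ)/def2-SVP lowers the barrier, counted from the reactant at its lowest located minimum, by 3.1 kcal/mol, both in electronic energy in the gas phase. For the third, set against B3LYP-D3(BJ)/def2-SVP, M06-2X/def2-TZVP//B3LYP-D3(BJ)/def2-SVP moves the barrier, counted from the reactant at its lowest located minimum, by 1.0 kcal/mol, which counts as about the same, both in electronic energy in the gas phase. For the fourth, set against B3LYP-D3(BJ)/def2-SVP, ωB97M-V/def2-TZVP//B3LYP-D3(BJ)/def2-SVP moves the barrier, counted from the reactant at its lowest located minimum, by 0.3 kcal/mol, which counts as about the same, both in electronic energy in the gas phase. For the fifth, set against B3LYP-D3(BJ)/def2-SVP, ωB97X-D/def2-SVP//B3LYP-D3(BJ)/def2-SVP raises the barrier, counted from the reactant at its lowest located minimum, by 4.6 kcal/mol, both in electronic energy in the gas phase.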